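`N#CC[C:6]#[CH:9].C[BH:1]C`

What does this step change at its named atoms, and where does it stand in its class? At C6 of the alkyne `N#CC[C:6]#[CH:9]` sits a methylene group bearing the cyano group, and at C9 sits one hydrogen; B1 of the borane `C[BH:1]C` bears two methyl groups and H1. The one product is `C[B:1](C)[C:6](CC#N)=[CH2:9]`. As drawn, from left to right, this step is a hydroboration of an alkyne by a free monomeric borane, boron and hydrogen adding to one side over four centres. The alkyne is a nitrile with its triple bond at the end of the chain, and the borane is dimethylborane. The product is an alkenylborane with a methylene end at C9. On the product side C6-B1 and C9-H1 are new bonds, and B1-H1 is gone: H1 passes from B1 to C9. C6-C9, triple on the left side, is drawn double on the right. Boron stands on the inner alkyne carbon, C6, which bears the chain, and H1 on the terminal carbon. In the product B1 has three carbon neighbours, and C9 carries two hydrogens. Both levels are run on one set of geometries, from B3LYP-D3(BJ)/def2-SVP; all energies are electronic energies in the gas phase; a reaction energy is the difference between the separate, relaxed molecules of the two sides. The reaction energy of this step is -52.3 kcal/mol at M06-2X/def2-TZVP, -53.8 kcal/mol at ωB97M-V/def2-TZVP: the reaction energy shifts by -1.5 kcal/mol. Within the class, over 104 counted steps, shifts run from -2.3 kcal/mol to -1.4 kcal/mol in eight cases of ten, with a median of -1.9 kcal/mol; this step is among those counted and lies inside that span. On a further step of the class, the reaction energy at ωB97M-V/def2-TZVP is estimated as the one at M06-2X/def2-TZVP less 1.9 kcal/mol, with a margin of 0.5 kcal/mol, as far as that span reaches from the median; such a margin covers the move from one level to the other and says nothing of the error left at the second. This step by the rule: -52.3 kcal/mol less 1.9 kcal/mol comes to -54.2 kcal/mol; at ωB97M-V/def2-TZVP the calculation gives -53.8 kcal/mol; the two values lie 0.4 kcal/mol apart, inside the margin.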